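`c1ccc([C:4]#[N+:6][S-:3])cc1.C1CC1[C:5]#[CH:9]>>c1ccc(-[c:4]2[n:6][s:3][c:5](C3CC3)[cH:9]2)cc1`

`c1ccc([C:4]#[N+:6][S-:3])cc1.COC[C:5]#[CH:9]>>COC[c:5]1[s:3][n:6][c:4](-c2ccccc2)[cH:9]1`

Each of the two reactions drawn here, read from left to right, is a 1,3-dipolar cycloaddition of a nitrile sulfide to an alkyne.

One change separates the two structures: the group on C5 of the alkyne. In the cyclopropyl member it is a cyclopropyl group, bonded to C5 through a ring carbon. In the methoxymethyl member it is a methoxymethyl group, bonded to C5 through its methylene carbon, then the ether oxygen, then a methyl group.

Everything else is shared. The nitrile sulfide in both is the phenyl one: a phenyl ring on C4, C4 triply bonded to N6, N6 bonded to S3, a formal plus on N6 and a formal minus on S3. The alkyne in both is terminal: C5 triply bonded to C9, with C9 carrying the hydrogen.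

Two bonds form, C4-C9 and S3-C5, and no bond breaks outright. S3-C5 is a new bond, so the changed group is attached directly to an atom that gains a bond. C4-N6 and C9-C5 stop being triple bonds and end up as ring bonds of the product.

Each product is an isothiazole, a five-membered ring. Going round it, the atoms run S3, N6, C4, C9, C5, with the phenyl ring on C4, hydrogen on C9, and the cyclopropyl or methoxymethyl group on C5.

Electronic energy and the level B3LYP-D3(BJ)/def2-SVP apply to every barrier here; each structure is the one optimised in the gas phase, with the solvent model added by a single-point calculation; two barriers that lie 1.0 kcal/mol or less apart count as too close to call; a barrier means, for both members, the height above the separated molecules.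

In the gas phase the barrier is 7.4 kcal/mol for the cyclopropyl member and 5.3 kcal/mol for the methoxymethyl member: the two lie 2.1 kcal/mol apart, and the methoxymethyl member has the lower barrier.

In a conductor-like polarizable continuum model of toluene, the cyclopropyl member has a barrier of 8.8 kcal/mol and the methoxymethyl member one of 6.7 kcal/mol; between the two lies a gap of 2.1 kcal/mol, the methoxymethyl member being the lower.

The cyclopropyl member's barrier moves by +1.4 kcal/mol from the gas phase to the conductor-like model of toluene, the methoxymethyl member's by +1.4 kcal/mol; the gap, the methoxymethyl member's barrier less the cyclopropyl member's, stays at -2.1 kcal/mol: unchanged to the tenth.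

Taking the counted pairs of the class together, 399 pairs of 294 reactions, a gap moves by 0.1 kcal/mol in the median where a barrier moves by 1.2 kcal/mol (sizes alone), and by 0.3 kcal/mol or less in eight pairs of ten; the order that is called in the gas phase, in 146 pairs, stands in the conductor-like model of toluene in 133, is turned round in none and is too close to call in 13; the class's count takes in this pair too.

If a further pair of this class is in question, the gap in the gas phase stands for the gap in the conductor-like model of toluene, give or take 0.3 kcal/mol in eight cases of ten; against a gap's 0.1 kcal/mol, a barrier's own median move is 1.2 kcal/mol: twice as much or more; what is counted is what the change of medium does to a pair's gap, not the error of the continuum model.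

The gap of this pair moves by 0.0 kcal/mol, which lies within the 0.3 kcal/mol that covers eight cases of ten; the order of the two holds, with the methoxymethyl member the lower in the gas phase as in the conductor-like model of toluene.

How often such an estimate holds was counted on some computed cases of the class; for further cases it may hold less often.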